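`c1ccc(-[c:1]2o[cH:5][cH:3][cH:4]2)cc1.FC(F)C[CH:7]=[O:9]`

The bonds to make are C1-C7 and C5-O9, and both can be read off the step as drawn: `c1ccc(-[c:1]2o[cH:5][cH:3][cH:4]2)cc1.FC(F)C[CH:7]=[O:9]>>FC(F)C[C@H:7]1[C@:1]2(c3ccccc3)O[C@@H:5]([CH:3]=[CH:4]2)[O:9]1`. As drawn, from left to right, this step is a hetero-Diels-Alder reaction of a diene with a heterodienophile. C1 is the furan ring carbon that carries the phenyl group, and C5 is the other carbon next to the ring oxygen. C7 is the aldehyde carbon and O9 is the aldehyde oxygen. The drawing shows no bond cut outright. Instead, the bonding is reshuffled: C1-C4 and C3-C5 drop to single bonds, C4-C3 rises to a double bond, and C7-O9 drops to a single bond. In the product, the old ring oxygen stays as a bridge between C1 and C5.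

Anyone planning this reaction has plain questions. How high is the barrier to bringing the aldehyde onto the ring? Where does the product sit in energy against the starting materials? And how far do those two numbers depend on the level of theory?

The saddle point and the minima on both sides were optimised at B3LYP-D3(BJ)/def2-SVP. At the saddle point, the reacting atoms form a ring of six atoms, and the shape is endo. The level is B3LYP-D3(BJ)/def2-SVP in the gas phase, the energies are given in electronic energy and a barrier is counted from the separated molecules, unless something else is named. Getting the aldehyde onto the ring takes a 22.2 kcal/mol barrier above the separated molecules, in electronic energy at B3LYP-D3(BJ)/def2-SVP in the gas phase. The step as a whole carries a reaction energy of 7.1 kcal/mol between the separate, relaxed molecules of the two sides, in electronic energy at B3LYP-D3(BJ)/def2-SVP in the gas phase.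

Every other level here is a single point on those optimised structures, the saddle point's and the minima's. Start with M06-2X/6-31G(d). For the climb, the calculation has a 20.8 kcal/mol barrier above the separated molecules, in electronic energy at M06-2X/6-31G(d)//B3LYP-D3(BJ)/def2-SVP in the gas phase. The step as a whole now carries a reaction energy of -0.5 kcal/mol between the separate, relaxed molecules of the two sides, in electronic energy at M06-2X/6-31G(d)//B3LYP-D3(BJ)/def2-SVP in the gas phase. Going from B3LYP-D3(BJ)/def2-SVP to M06-2X/6-31G(d)//B3LYP-D3(BJ)/def2-SVP, in electronic energy in the gas phase, lowers the barrier, counted from the separated molecules, by 1.4 kcal/mol.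

That leaves M06-2X/6-311+G(d,p). What does it give for the same two quantities? The climb comes out as a 23.2 kcal/mol barrier above the separated molecules, in electronic energy at M06-2X/6-311+G(d,p)//B3LYP-D3(BJ)/def2-SVP in the gas phase. For the whole step, there is a reaction energy of 2.9 kcal/mol between the separate, relaxed molecules of the two sides, in electronic energy at M06-2X/6-311+G(d,p)//B3LYP-D3(BJ)/def2-SVP in the gas phase. Going from B3LYP-D3(BJ)/def2-SVP to M06-2X/6-311+G(d,p)//B3LYP-D3(BJ)/def2-SVP, in electronic energy in the gas phase, moves the barrier, counted from the separated molecules, by 1.0 kcal/mol: the two values count as about the same.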